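How high is the barrier of the step `FC(F)[C:9]([C:8]1=[C:5]([CH3:4])CCCC1)=[O:1]>>FC(F)/[C:9](=[C:8]1\CCCC[C:5]1=[CH2:4])[OH:1]`, and how does the number depend on where it is counted from and on the level of theory?

C9 bears O1 and a difluoromethyl group and is bonded to C8. C8 is double-bonded to C5, and C5 carries the methyl carbon C4 with H4 on it. The ring of the reactant has six carbon atoms. H4-O1 forms and H4-C4 breaks. C4-C5 rises to a double bond and C8-C9 rises to a double bond, while C5-C8 drops to a single bond and C9-O1 drops to a single bond. The step drawn here, read from left to right, is a [1,5] sigmatropic shift of hydrogen from a methyl group, cis to the carbonyl group, to the oxygen of an enone or enal, giving a dienol.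

From the structures one would expect a slow shift. The forecaster reasoned that the hydrogen would have to cross an awkward cyclic arrangement. Oxygen as the acceptor should ease the transfer a little, since the hydrogen would take on some protic character. The ring was thought to hold the methyl group next to the carbonyl group, which would remove much of the conformational cost. The forecaster argued that the difluoromethyl group would make the oxygen a poorer acceptor but would also destabilise the ketone. It concluded that this group would have a small net effect on the barrier. For the end of the step, the ketone would be expected to lie below the dienol. The forecaster reasoned that the change would trade a strong carbonyl group for a carbon-carbon double bond and a hydroxyl group. It also pictured a less substituted exocyclic methylene as a cost. The difluoromethyl group should partly offset this by favouring the enol.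

The setting, unless another is named: electronic energy, ωB97M-V/def2-TZVP//B3LYP-D3(BJ)/def2-SVP, the gas phase, with a barrier measured from the reactant at its lowest located minimum. The saddle point of the shift has a 33.4 kcal/mol barrier above the reactant at its lowest located minimum, in electronic energy at ωB97M-V/def2-TZVP//B3LYP-D3(BJ)/def2-SVP in the gas phase. The blind forecast of 34.0 kcal/mol for the barrier in electronic energy above the reactant at its lowest located minimum at ωB97M-V/def2-TZVP//B3LYP-D3(BJ)/def2-SVP in the gas phase lies 0.6 kcal/mol over the calculated value and counts as a hit. Taken from the other starting point, the same saddle point has a 30.1 kcal/mol barrier above the minimum at the reactant end of the path, in electronic energy at ωB97M-V/def2-TZVP//B3LYP-D3(BJ)/def2-SVP in the gas phase.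

The level of theory is the next thing to vary. Level after level on the same structures (the saddle point and the minima on both sides, from B3LYP-D3(BJ)/def2-SVP), the barrier in electronic energy above the reactant at its lowest located minimum in the gas phase reads 30.4 kcal/mol at B3LYP-D3(BJ)/def2-SVP, 34.5 kcal/mol at B3LYP/6-31G(d), 33.2 kcal/mol at M06-2X/def2-TZVP, 29.0 kcal/mol at PBE0-D3(BJ)/def2-SVP and 33.4 kcal/mol at ωB97M-V/def2-TZVP. Set against the level of the geometries, going from B3LYP-D3(BJ)/def2-SVP to B3LYP/6-31G(d)//B3LYP-D3(BJ)/def2-SVP, in electronic energy in the gas phase, raises the barrier, counted from the reactant at its lowest located minimum, by 4.1 kcal/mol. For the second comparison, going from B3LYP-D3(BJ)/def2-SVP to M06-2X/def2-TZVP//B3LYP-D3(BJ)/def2-SVP, in electronic energy in the gas phase, raises the barrier, counted from the reactant at its lowest located minimum, by 2.8 kcal/mol. In the third, going from B3LYP-D3(BJ)/def2-SVP to PBE0-D3(BJ)/def2-SVP//B3LYP-D3(BJ)/def2-SVP, in electronic energy in the gas phase, lowers the barrier, counted from the reactant at its lowest located minimum, by 1.4 kcal/mol.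

Continuum solvent comes last. The barrier, counted from the reactant at its lowest located minimum, moves by 0.3 kcal/mol on the way from the gas phase into a conductor-like polarizable continuum model of acetonitrile, at B3LYP-D3(BJ)/def2-SVP, in electronic energy: the two values count as about the same. With the second model of that solvent, the barrier, counted from the reactant at its lowest located minimum, moves by 0.4 kcal/mol on the way from the gas phase into the SMD (solvation model based on density) continuum model of acetonitrile, at B3LYP-D3(BJ)/def2-SVP, in electronic energy: the two values count as about the same. Turning to the other solvent, the barrier, counted from the reactant at its lowest located minimum, moves by 0.2 kcal/mol on the way from the gas phase into a conductor-like polarizable continuum model of toluene, at B3LYP-D3(BJ)/def2-SVP, in electronic energy: the two values count as about the same. Its second model completes the series: the barrier, counted from the reactant at its lowest located minimum, moves by 0.4 kcal/mol on the way from the gas phase into the SMD (solvation model based on density) continuum model of toluene, at B3LYP-D3(BJ)/def2-SVP, in electronic energy: the two values count as about the same.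

The path closes with a reaction energy of 9.9 kcal/mol between the minima at the two ends of the path, in electronic energy at ωB97M-V/def2-TZVP//B3LYP-D3(BJ)/def2-SVP in the gas phase. The same path shows a reaction energy of 10.7 kcal/mol between the minima at the two ends of the path, in electronic energy at B3LYP-D3(BJ)/def2-SVP in the gas phase. The step carries a reaction energy of 11.7 kcal/mol between the reactant and the product, each at its lowest located minimum, in electronic energy at ωB97M-V/def2-TZVP//B3LYP-D3(BJ)/def2-SVP in the gas phase. The blind forecast of 10.0 kcal/mol for the reaction energy in electronic energy between the reactant and the product, each at its lowest located minimum at ωB97M-V/def2-TZVP//B3LYP-D3(BJ)/def2-SVP in the gas phase lies 1.7 kcal/mol under the calculated value and counts as a hit.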